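Look at the board, everyone: `C1[CH2:9]CC([C@@H]2CC(=C([C@@]12C)CCC1C(OCC=1)=O)C(C)=O)(C)C.c12c(cccc1)C([N:1]([O:2])C2=O)=O>>C1(CCC2=CCOC2=O)=C(C[C@@H]2[C@]1(C)C[CH:9]CC2(C)C)C(=O)C.c12c(cccc1)C([N:1](C2=O)[OH:2])=O`. The forecaster thought at once of the phthalimide oxyl as an oxygen-centred radical and of C9 as a plain secondary ring carbon. The drawing shows a hydrogen atom transfer to the phthalimide N-oxyl radical. Read the drawing with me. C9 is a ring carbon of the saturated six-membered ring, and it carries H9. O2 sits on N1 of the imide. So C9-H9 breaks and H9-O2 forms.

What would the radical left on C9 have to lean on? The forecaster reasoned that C9 was far from the enone and the lactone. It thought the new radical should get only some help from its two alkyl neighbours. And how strong would the new bond be? The forecaster judged that the new oxygen-hydrogen bond would be fairly weak because the oxyl radical was stabilised. It concluded that this bond should be clearly weaker than the carbon-hydrogen bond being broken. The forecaster expected an endothermic step for that reason, and it expected a late transition state as well.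

What would that do to the two distances? The forecaster expected C9-H9 to be stretched a good deal and H9-O2 to be fairly short. It reasoned that the electrophilic oxyl radical should gain some polar stabilisation and that this would lower the barrier somewhat. The forecaster also reasoned that a barrier counted from the associated partners should carry no large entropy penalty.

Now to the calculation: numbers mean gas-phase free energy (low modes after Grimme, 298 K, 1 atm), measured from the complex of the two partners. Geometries and energies were obtained with OrbMol v2, a neural network potential. The potential imitates ωB97M-V/def2-TZVPD. The electronic energies were corrected by a small network trained on like steps at the potential's target DFT level. How high is the step, then? The calculation returns an activation barrier of 21.2 kcal/mol. The blind guess of 16.0 kcal/mol for the barrier lay 5.2 kcal/mol too low. And the balance of the whole step? Next comes a reaction energy of 12.9 kcal/mol between the minima at either end, with the products still together as one complex. Just one starting conformer and arrangement of the partners was followed.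

Now look at the atoms themselves. Take N1-O2 across the three pictures: you find an N1-O2 distance of 1.26 Å in the path's first minimum, an N1-O2 distance of 1.33 Å at the saddle point and an N1-O2 distance of 1.36 Å at the path's end.

Turn next to C9-H9, the bond that breaks. In the reactant you find C9-H9 measuring 1.09 Å at the reactant end of the path, and the transition state shows C9-H9 of length 1.32 Å at the transition state. The forecast of 1.31 Å for C9-H9 ended up 0.01 Å too short.

What about the oxygen side? The product has an H9-O2 distance of 0.98 Å at the product end of the path, and the transition state has an H9-O2 distance of 1.23 Å in the transition structure. The guess of 1.21 Å for H9-O2 came out 0.02 Å too short. The thermal terms stem from the uncorrected potential.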